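`CCCS(=O)(=O)[N:5]=[S@:3](C)[CH2:2][CH:7]=[CH2:8]`

Start with what sits on the reacting atoms, class. N5 carries the propylsulfonyl group and is double-bonded to S3. S3 carries a methyl group and the allyl chain, which runs from C2 through C7 to the terminal C8. Here is the step as drawn: `CCCS(=O)(=O)[N:5]=[S@:3](C)[CH2:2][CH:7]=[CH2:8]>>CCCS(=O)(=O)[N:5]([CH2:8][CH:7]=[CH2:2])[S:3]C`. The step drawn here, read from left to right, is a [2,3] rearrangement of an allyl sulfilimine to an N-allyl sulfenamide.

What changes? Compare the two sides and you see that C8-N5 forms and C2-S3 breaks. C7-C2 rises to a double bond, and C8-C7 and S3-N5 each drop to a single bond.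

What would you expect from the structures alone? The forecaster reasoned that the step should be easy. It argued that the propylsulfonyl group would weaken the polar sulfur-nitrogen bond of the reactant. The forecaster thought that the allylic C2-S3 bond should lengthen readily. And the energy of the whole step? The forecaster judged that the new carbon-nitrogen bond would be a strong one. It concluded that turning a dipolar sulfilimine into a neutral sulfenamide should release energy.

Now you need numbers. Energies are given in electronic energy at ωB97M-V/def2-TZVP//B3LYP-D3(BJ)/def2-SVP in the gas phase and a barrier is counted from the reactant at its lowest located minimum, unless something else is named. How high is the climb? The calculation arrives at a barrier of 19.2 kcal/mol at ωB97M-V/def2-TZVP//B3LYP-D3(BJ)/def2-SVP in the gas phase, in electronic energy, above the reactant at its lowest located minimum. The blind forecast of 14.0 kcal/mol for the barrier in electronic energy above the reactant at its lowest located minimum at ωB97M-V/def2-TZVP//B3LYP-D3(BJ)/def2-SVP in the gas phase proved 5.2 kcal/mol too low.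

From where do you count? Start at the path's own end and you have a barrier of 19.2 kcal/mol at ωB97M-V/def2-TZVP//B3LYP-D3(BJ)/def2-SVP in the gas phase, in electronic energy, above the minimum at the reactant end of the path.

What happens when you change the level of theory? On the geometries optimised at B3LYP-D3(BJ)/def2-SVP, the saddle point's and those of the minima on both sides, the barrier in electronic energy above the reactant at its lowest located minimum in the gas phase comes to 9.5 kcal/mol at B3LYP-D3(BJ)/def2-SVP, 10.7 kcal/mol at B3LYP/6-31G(d), 14.3 kcal/mol at M06-2X/6-311+G(d,p), 12.4 kcal/mol at PBE0-D3(BJ)/def2-SVP and 19.2 kcal/mol at ωB97M-V/def2-TZVP. Take the geometry's own level as your reference for each shift. For the first of the other levels, from B3LYP-D3(BJ)/def2-SVP to B3LYP/6-31G(d)//B3LYP-D3(BJ)/def2-SVP the barrier, counted from the reactant at its lowest located minimum, rises by 1.2 kcal/mol; both barriers are in electronic energy in the gas phase. Next, from B3LYP-D3(BJ)/def2-SVP to M06-2X/6-311+G(d,p)//B3LYP-D3(BJ)/def2-SVP the barrier, counted from the reactant at its lowest located minimum, rises by 4.8 kcal/mol; both barriers are in electronic energy in the gas phase. For the third comparison, from B3LYP-D3(BJ)/def2-SVP to PBE0-D3(BJ)/def2-SVP//B3LYP-D3(BJ)/def2-SVP the barrier, counted from the reactant at its lowest located minimum, rises by 2.9 kcal/mol; both barriers are in electronic energy in the gas phase.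

Last, place a continuum around the molecule. Going from the gas phase to a conductor-like polarizable continuum model of toluene at B3LYP-D3(BJ)/def2-SVP, in electronic energy, raises the barrier, counted from the reactant at its lowest located minimum, by 1.3 kcal/mol. With the second model, going from the gas phase to the SMD (solvation model based on density) continuum model of toluene at B3LYP-D3(BJ)/def2-SVP, in electronic energy, moves the barrier, counted from the reactant at its lowest located minimum, by 0.6 kcal/mol: the two values count as about the same. Now change the solvent. Going from the gas phase to a conductor-like polarizable continuum model of acetonitrile at B3LYP-D3(BJ)/def2-SVP, in electronic energy, raises the barrier, counted from the reactant at its lowest located minimum, by 2.5 kcal/mol. In the same way, going from the gas phase to the SMD (solvation model based on density) continuum model of acetonitrile at B3LYP-D3(BJ)/def2-SVP, in electronic energy, raises the barrier, counted from the reactant at its lowest located minimum, by 2.0 kcal/mol.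

Where does the step lead? The path has a -15.0 kcal/mol reaction energy at ωB97M-V/def2-TZVP//B3LYP-D3(BJ)/def2-SVP in the gas phase, in electronic energy, between the minima at the two ends of the path. It also has a -22.6 kcal/mol reaction energy at B3LYP-D3(BJ)/def2-SVP in the gas phase, in electronic energy, between the minima at the two ends of the path. The step shows a -18.8 kcal/mol reaction energy at ωB97M-V/def2-TZVP//B3LYP-D3(BJ)/def2-SVP in the gas phase, in electronic energy, between the reactant and the product, each at its lowest located minimum. The blind forecast of -30.0 kcal/mol for the reaction energy in electronic energy between the reactant and the product, each at its lowest located minimum at ωB97M-V/def2-TZVP//B3LYP-D3(BJ)/def2-SVP in the gas phase proved 11.2 kcal/mol too low.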